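We start at the methoxy group of `[c:5]1([NH:2][C:6]([c:3]2ccccc2)=[O:4])nc(-c2ccc(cc2)OC)nn1-c1ccccc1`, case A, and walk across its benzene ring to a triazole ring with a phenyl group on a ring nitrogen. From C5 of that triazole we step to N2, which holds H2 and C6; C6 bears O4 and reaches C3 of a phenyl ring. Now we start at the isopropyl group of `Cc1cc(cc(c1Cc1cc(c(O)cc1)C(C)C)C)O[CH2:8][C:10]([NH:12][c:11]1ccccc1O)=[O:9]`, case B, cross a phenol ring and a methylene bridge, and reach a ring with methyl groups on both sides of that bridge. An ether oxygen leads us from this ring to C8, then to C10, which bears O9 and meets N12; N12 holds H12 and C11 of a ring with a hydroxyl group on the neighbouring carbon.

The step, each time, is a rotation around the bond from carbon to nitrogen of an N-aryl amide. Both axes join a carbonyl carbon to a nitrogen carrying a hydrogen and an aromatic ring. At the carbonyl end, case A has a phenyl ring where case B has the methylene C8; at the nitrogen end, a triazole ring stands against a hydroxyphenyl ring. A neural network potential named OrbMol v2 provided both geometries and energies. We take case A first and track its axis from start to finish.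

At the outset C5 of case A stands on the side of O4, and at the finish H2 does. C6-N2 of case A is 1.38 Å at the outset, 1.46 Å at the top and 1.40 Å at the finish. A turn about C5-N2 of case A comes with the motion, and a turn about C6-C3 of case A comes with the motion. Counting starts at the starting form, in gas-phase electronic energy. We read a 9.8 kcal/mol barrier for case A. One starting conformer of each molecule was followed. The second minimum of case A sits 1.4 kcal/mol above the first.

We move to the other amide. C11 and H12 of case B trade places: C11 is on the side of O9 at the outset, H12 at the finish. C10-N12 of case B is 1.37 Å at the outset, 1.44 Å at the top and 1.37 Å at the finish. The group joined through C8-C10 of case B turns as well, and a turn about N12-C11 of case B comes with the motion. We then find a climb of 15.4 kcal/mol to the saddle point for case B. OrbMol v2 was trained to match ωB97M-V in def2-TZVPD. Counted from the start, the final form of case B is 2.9 kcal/mol higher. Each molecule has one located saddle point here, and more may exist. We now set the two climbs side by side on the board. Case A passes over a barrier 5.6 kcal/mol lower than that of case B. Beyond the amides, case A carries a methoxy benzene ring on its triazole, and case B carries an ether chain ending in a phenol ring. These molecules differ in more than the groups beside the axis.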